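`CCC[CH2:1][OH:7].Brc1ccc([N:2]=[CH2:4])cc1>>CCC[CH:1]=[O:7].Brc1ccc([NH:2][CH3:4])cc1`

`CCC[CH2:1][OH:7].C1CC1[N:2]=[CH2:4]>>CCC[CH:1]=[O:7].C1CC1[NH:2][CH3:4]`

Read from left to right, both reactions drawn here are of one class: each is an uncatalysed transfer of two hydrogens from an alcohol to an imine.

One group separates the two structures: the substituent on N2 of the imine. In the 4-bromophenyl member, N2 carries a benzene ring with bromine on the carbon opposite the nitrogen; in the cyclopropyl member, it carries a cyclopropyl group. That group is a three-membered carbon ring.

Everything else in the drawings is common to the two members. The alcohol is butanol, an unbranched carbon chain. Its end carbon C1 holds the oxygen O7, O7 holds H7, and H1 is one of the two hydrogens on C1. The imine has a double bond between N2 and its methylene end, C4.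

Two bonds break, H1-C1 and O7-H7, and two form, H1-C4 and H7-N2. C1-O7 rises to a double bond, and C4-N2 drops to a single bond. The changed group sits directly on N2, an atom that takes on a new bond to the former H7. None of the group's own bonds is drawn as forming or breaking.

The products are butanal, with C1 as the aldehyde carbon and O7 as its oxygen, and a secondary amine. In that amine, N2 holds the former H7, the changed group and C4, a methyl carbon that carries the former H1.

The kind of energy and the medium stay the same throughout: electronic energy, in the gas phase; at 1.0 kcal/mol or less a gap counts as too close to call; both members' barriers are counted from the separated molecules; both levels use one set of geometries, optimised at B3LYP-D3(BJ)/def2-SVP.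

The barriers at B3LYP/def2-SVP are 22.0 kcal/mol for the 4-bromophenyl member and 25.7 kcal/mol for the cyclopropyl member: the two lie 3.7 kcal/mol apart, and the 4-bromophenyl member has the lower barrier.

The 4-bromophenyl member's barrier stands at 14.5 kcal/mol and the cyclopropyl member's at 19.2 kcal/mol at B3LYP-D3(BJ)/def2-SVP; the 4-bromophenyl member's is the lower by 4.7 kcal/mol.

Between B3LYP/def2-SVP and B3LYP-D3(BJ)/def2-SVP the two barriers move by -7.5 kcal/mol (the 4-bromophenyl member) and -6.5 kcal/mol (the cyclopropyl member): the gap (the cyclopropyl member's barrier less the 4-bromophenyl member's) goes from +3.7 kcal/mol to +4.7 kcal/mol and so moves by 1.0 kcal/mol.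

For the 192 pairs counted in this class, which 189 reactions make up, the sizes of the moves have these medians: 6.5 kcal/mol for a barrier, 0.3 kcal/mol for a gap; for eight of ten gaps the move is 0.9 kcal/mol or less; the order that is called at B3LYP/def2-SVP, in 99 pairs, stands at B3LYP-D3(BJ)/def2-SVP in 89, is turned round in none and is too close to call in 10; this pair is among those counted.

Turning to a further pair of the class, the gap at B3LYP/def2-SVP stands for the gap at B3LYP-D3(BJ)/def2-SVP, give or take 0.9 kcal/mol in eight cases of ten; a single barrier is another matter: its median move, 6.5 kcal/mol, is at least twice the gap's, 0.3 kcal/mol; the 0.9 kcal/mol comes from the spread of the gaps' moves and says nothing of the error of either level.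

The gap of this pair moves by 1.0 kcal/mol, which lies beyond the 0.9 kcal/mol that covers eight cases of ten; the order of the two holds, with the 4-bromophenyl member the lower at B3LYP/def2-SVP as at B3LYP-D3(BJ)/def2-SVP.

How often such an estimate holds was counted on some computed cases of the class; for further cases it may hold less often.

With the geometries unchanged, a better level, ωB97M-V/def2-TZVP, gives barriers of 25.5 kcal/mol for the 4-bromophenyl member and 29.6 kcal/mol for the cyclopropyl member.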